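In the reaction `C=C[C:8]#[N+:4][O-:9].FC(F)(F)/[N:3]=[CH:5]/c1ccccc1>>C=C[C:8]1=[N:4][O:9][C@H:5](c2ccccc2)[N:3]1C(F)(F)F`, the bonds to be made join C8 to N3 and O9 to C5, and no bond has to be broken outright. The step drawn here, read from left to right, is a 1,3-dipolar cycloaddition of a nitrile oxide to an imine.

The nitrile oxide `C=C[C:8]#[N+:4][O-:9]` carries a vinyl group on C8. C8 is triply bonded to N4, which bears a formal positive charge, and N4 is singly bonded to O9, which bears a formal negative charge. The imine `FC(F)(F)/[N:3]=[CH:5]/c1ccccc1` has a double bond between N3 and C5. N3 bears the trifluoromethyl group, and C5 bears a phenyl group and one hydrogen.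

The two new bonds link the ends of the two reacting units. C8-N3 forms between the carbon of the nitrile oxide and the nitrogen of the imine. O9-C5 forms between the oxygen of the nitrile oxide and the carbon of the imine. C8-N4 drops to a double bond, and N3-C5 drops to a single bond. N4-O9 is drawn as a single bond on both sides of the arrow. At the saddle point the reacting atoms form a ring of five atoms.

New in the product `C=C[C:8]1=[N:4][O:9][C@H:5](c2ccccc2)[N:3]1C(F)(F)F` is a five-membered ring closed by C8-N3 and O9-C5, and N4 and O9 carry no formal charge. The vinyl group stays on C8 and the trifluoromethyl group on N3. C5 now bears O9, N3, the phenyl group and its hydrogen, and it is drawn as a stereocentre of one defined configuration.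

Electronic energies in the gas phase, barriers from the separated molecules; both levels on geometries from B3LYP-D3(BJ)/def2-SVP. -3.7 kcal/mol: by so much this step's barrier moves from M06-2X/def2-TZVP, 14.8 kcal/mol, to ωB97M-V/def2-TZVP, 11.1 kcal/mol. Among the 57 steps of its class computed alike the median move is -2.5 kcal/mol; between -3.3 kcal/mol and -1.6 kcal/mol lie eight of ten: this step lies under the lower end of that span. Add the class's median to a barrier at M06-2X/def2-TZVP: in eight of ten or more of these steps the sum lay within 0.9 kcal/mol of the barrier at ωB97M-V/def2-TZVP; on a next step of the class allow for as much. For this step the sum is 12.3 kcal/mol and the barrier at ωB97M-V/def2-TZVP 11.1 kcal/mol: 1.2 kcal/mol apart, outside the allowance; with nothing added the two barriers lie 3.7 kcal/mol apart; this step is one of the 57 steps counted.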